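`COC[C:9]#[N+:8][CH-:5][C:7](C)=[CH2:1]>>COC[C:9]1=[N:8][CH:5]=[C:7](C)[CH2:1]1`

`COC(=O)c1ccc([C:9]#[N+:8][CH-:5][C:7](C)=[CH2:1])cc1>>COC(=O)c1ccc([C:9]2=[N:8][CH:5]=[C:7](C)[CH2:1]2)cc1`

One class holds both reactions shown: taken from left to right as drawn, either one is a 1,5-electrocyclisation of a C-vinyl nitrile ylide.

Both reactions share one reacting chain of five atoms, C9, N8, C5, C7 and C1, with a methyl group on C7. On the left-hand side of each reaction stands this open chain: C9 is triply bonded to N8, N8 is singly bonded to C5, C5 is singly bonded to C7, and C7 is doubly bonded to the methylene carbon C1. N8 carries a formal positive charge and C5 a formal negative charge. On the right-hand side stands a neutral five-membered ring built from the same five atoms. The new bond is C9-C1, which closes the ring. C5-C7 rises to a double bond, and C7-C1 drops to a single bond. C9-N8, a triple bond on the left-hand side, is a double bond on the right-hand side.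

The one group that is changed is the substituent on C9. The methoxymethyl member carries a methoxymethyl group there, bound through its methylene carbon. The 4-(methoxycarbonyl)phenyl member carries a benzene ring there, bound through a ring carbon, with the ester group at the opposite ring position. On both sides of each reaction this group stands directly on C9, an atom whose bonds change: at the end of the open chain on the left-hand side, and on the five-membered ring on the right-hand side. The ether oxygen of the methoxymethyl group is separated from C9 by the methylene carbon, and the ester group by the benzene ring.

One definition serves both members: right-hand side less left-hand side, taken between the reactant and the product, each at its lowest located minimum; structures are not part of the comparison: reactants and products are those optimised at B3LYP-D3(BJ)/def2-SVP for both levels; gas phase and electronic energy are common to the four reaction energies; two reaction energies within 1.0 kcal/mol of each other are too close to call; otherwise the more negative one is named as the lower.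

The methoxymethyl member has a reaction energy of -40.4 kcal/mol at B3LYP-D3(BJ)/def2-SVP, the 4-(methoxycarbonyl)phenyl member one of -43.3 kcal/mol: a difference of 2.9 kcal/mol, and the 4-(methoxycarbonyl)phenyl member lies lower.

The reaction energies at B3LYP-D3(BJ)/def2-TZVP are -38.8 kcal/mol (the methoxymethyl member) and -41.4 kcal/mol (the 4-(methoxycarbonyl)phenyl member); the 4-(methoxycarbonyl)phenyl member's reaction energy is the lower of the two, by 2.6 kcal/mol.

Run the 4-(methoxycarbonyl)phenyl member's reaction forwards and the methoxymethyl member's backwards, on paper: the energy of that exchange is the 4-(methoxycarbonyl)phenyl member's reaction energy less the methoxymethyl member's.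

On going from B3LYP-D3(BJ)/def2-SVP to B3LYP-D3(BJ)/def2-TZVP the reaction energy of the methoxymethyl member shifts by +1.6 kcal/mol, the one of the 4-(methoxycarbonyl)phenyl member by +1.9 kcal/mol; with its sign, the difference is -2.9 kcal/mol before and -2.6 kcal/mol after the change, 0.3 kcal/mol apart.

The count for this class covers 112 pairs built from 98 reactions: this change of level shifts a reaction energy by 1.3 kcal/mol and the difference within a pair by 0.3 kcal/mol, median sizes; in eight pairs out of ten the difference changes by at most 0.6 kcal/mol; a lower member is named at B3LYP-D3(BJ)/def2-SVP in 81 pairs; at B3LYP-D3(BJ)/def2-TZVP that member stays lower in 79, gives way in none, and the call is too close in 2; that count includes this pair.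

Given a further pair from this class, the difference at B3LYP-D3(BJ)/def2-TZVP can be put equal to the one at B3LYP-D3(BJ)/def2-SVP, a rule that is off by 0.6 kcal/mol or less eight times out of ten; in 79 of the 81 ranked pairs the lower member stays the same; single reaction energies are shifted at least twice as much, 1.3 kcal/mol against 0.3 kcal/mol in the median; what is measured is the change of level, not the error of either level.

This pair: a change of 0.3 kcal/mol in the difference, within the 0.6 kcal/mol that covers eight pairs in ten; the ranking is the same both times: the 4-(methoxycarbonyl)phenyl member lies lower at B3LYP-D3(BJ)/def2-SVP and at B3LYP-D3(BJ)/def2-TZVP.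

How often such an estimate holds was counted on some computed cases of the class; for further cases it may hold less often.

The reaction energies are better taken from ωB97M-V/def2-TZVP, which on the same geometries gives -48.6 kcal/mol for the methoxymethyl member and -51.0 kcal/mol for the 4-(methoxycarbonyl)phenyl member.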